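Start with the drawing, `[CH:8]#[N+:4][CH2-:5].CCN(C)[C:9]#[N:3]>>CCN(C)[C:9]1=[N:3][CH2:5][N:4]=[CH:8]1`, and with what sits on the reacting atoms. C8 carries one hydrogen and C5 carries two. N4 stands between them, triply bonded to C8 and singly bonded to C5, with a formal plus charge on N4 and a formal minus charge on C5. In the other molecule, C9 is the carbon of the cyano group and bears an amino nitrogen with an ethyl and a methyl group on it, and N3 is the cyano nitrogen, with no substituent. As drawn, from left to right, this step is a 1,3-dipolar cycloaddition of a nitrile ylide to a cyano group. Two bonds form: C8-C9 joins the hydrogen-bearing end of the ylide to the cyano carbon, and C5-N3 joins the methylene end to the cyano nitrogen. C9-N3, a triple bond in the cyano group, is a double bond in the product. The product has a new five-membered ring, in which the triple bond at N4 has become a double bond and neither N4 nor C5 carries a formal charge. In this class two molecules meet at the saddle point; level, geometries and harmonic frequencies: B3LYP-D3(BJ)/def2-SVP; ideal gases, 298.15 K, 1 atm each; barriers count from the separated molecules. Zero-point energy, thermal enthalpy and entropy all change on the way up; the first two changes, and minus the temperature times the third, make the electronic barrier a free energy of activation. In electronic energy the barrier is 6.4 kcal/mol, in free energy 19.4 kcal/mol: this step's correction comes to +13.0 kcal/mol. At the saddle point the two partners travel and tumble as one body; the free motion that is lost shows in the entropy term, +12.1 kcal/mol by itself. Counted over 34 of the class's steps, the correction has a median of +13.3 kcal/mol; the middle four fifths reach from +12.7 kcal/mol to +14.2 kcal/mol; the step told here lies inside that range. The rule to carry over: electronic barrier plus 13.3 kcal/mol gives the barrier in free energy, within 0.9 kcal/mol for at least four in five counted steps. Checked on this step itself: 19.7 kcal/mol from the rule, 19.4 kcal/mol from the calculation, a distance of 0.3 kcal/mol, inside the margin.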